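In `[CH2:6]=[N+:1]=[N-:2]` the carbon C6 carries two hydrogens and is bonded to N1, and N1 is bonded to the terminal nitrogen N2; N1 bears a formal positive charge and N2 a formal negative charge. In `C[C:5]#[C:7]c1c(F)c(F)c(F)c(F)c1F` the carbons C5 and C7 share a triple bond. C5 bears a methyl group, and C7 bears a phenyl ring with five fluorine atoms on it. The reaction as drawn is `[CH2:6]=[N+:1]=[N-:2].C[C:5]#[C:7]c1c(F)c(F)c(F)c(F)c1F>>C[C:5]1=[C:7](c2c(F)c(F)c(F)c(F)c2F)[CH2:6][N:1]=[N:2]1`. The step drawn here, read from left to right, is a 1,3-dipolar cycloaddition of a diazo compound to an alkyne. Two bonds form, C6-C7 and N2-C5. The methylene carbon thus joins the carbon that holds the fluorinated ring, and the terminal nitrogen joins the carbon that holds the methyl group. The product contains a ring of five atoms: C5, C7, C6, N1 and N2. Neither formal charge remains in it. C6-N1 drops to a single bond. C7-C5, drawn triple on the left, is drawn double on the right, and the methyl group and the fluorinated ring remain on its two carbons.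

At the saddle point between the two ends of the path, the reacting atoms form a ring of five atoms. This saddle point and the minima on both sides were optimised at B3LYP-D3(BJ)/def2-SVP. How high does the saddle point stand above the complex of the two partners? How much energy separates the two ends of the path? And how far do these numbers differ from level to level on those same structures? What follows is electronic energy at B3LYP-D3(BJ)/def2-SVP in the gas phase, with each barrier counted from the complex of the two partners, wherever nothing else is named. For the saddle point, the calculation gives a barrier of 19.7 kcal/mol above the complex of the two partners, in electronic energy at B3LYP-D3(BJ)/def2-SVP in the gas phase. The step as a whole carries a reaction energy of -47.9 kcal/mol between the minima at the two ends of the path, in electronic energy at B3LYP-D3(BJ)/def2-SVP in the gas phase.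

Each further level is a single-point energy on the structures already optimised, and the structures themselves remain untouched. The series begins with M06-2X/6-311+G(d,p). For the saddle point it yields a barrier of 20.4 kcal/mol above the complex of the two partners, in electronic energy at M06-2X/6-311+G(d,p)//B3LYP-D3(BJ)/def2-SVP in the gas phase. The whole step then carries a reaction energy of -50.3 kcal/mol between the minima at the two ends of the path, in electronic energy at M06-2X/6-311+G(d,p)//B3LYP-D3(BJ)/def2-SVP in the gas phase. What is the shift against the level of the geometry? Set against B3LYP-D3(BJ)/def2-SVP, M06-2X/6-311+G(d,p)//B3LYP-D3(BJ)/def2-SVP moves the barrier, counted from the complex of the two partners, by 0.7 kcal/mol: the two values count as about the same; both barriers are in electronic energy in the gas phase.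

The basis set is the next thing to change, with M06-2X/def2-TZVP as the new level. The saddle point now comes out with a barrier of 21.8 kcal/mol above the complex of the two partners, in electronic energy at M06-2X/def2-TZVP//B3LYP-D3(BJ)/def2-SVP in the gas phase. For the two ends of the path, the calculation has a reaction energy of -48.3 kcal/mol between the minima at the two ends of the path, in electronic energy at M06-2X/def2-TZVP//B3LYP-D3(BJ)/def2-SVP in the gas phase. Set against B3LYP-D3(BJ)/def2-SVP, M06-2X/def2-TZVP//B3LYP-D3(BJ)/def2-SVP raises the barrier, counted from the complex of the two partners, by 2.1 kcal/mol; both barriers are in electronic energy in the gas phase.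

Another functional closes the series: ωB97X-D/def2-SVP. What does it give on the same structures? The saddle point has a barrier of 21.9 kcal/mol above the complex of the two partners, in electronic energy at ωB97X-D/def2-SVP//B3LYP-D3(BJ)/def2-SVP in the gas phase. The step as a whole carries a reaction energy of -54.6 kcal/mol between the minima at the two ends of the path, in electronic energy at ωB97X-D/def2-SVP//B3LYP-D3(BJ)/def2-SVP in the gas phase. Set against B3LYP-D3(BJ)/def2-SVP, ωB97X-D/def2-SVP//B3LYP-D3(BJ)/def2-SVP raises the barrier, counted from the complex of the two partners, by 2.2 kcal/mol; both barriers are in electronic energy in the gas phase.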